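The question is what number counts as "the barrier" of the step below, when one and the same saddle point can be quoted in several kinds of energy.

The bonds to be made and broken are read off `CO[C:8]1=[CH:6][CH:7]=[CH:3][C@@H:2]1[SiH3:5]>>CO[C@@:8]1([SiH3:5])[CH:6]=[CH:7][CH:3]=[CH:2]1`. Si5-C2 breaks and Si5-C8 forms. C2-C3 and C6-C7 each rise to a double bond. C8-C6 and C7-C3 each drop to a single bond. The silyl group thus moves from C2, the one ring carbon without a double bond, to C8, which carries the methoxy group. The ring has five members on both sides of the arrow, and both sides hold two ring double bonds. As drawn, from left to right, this step is a [1,5]-sigmatropic shift of a silyl group around a cyclopentadiene ring.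

Three questions are open. How high does the saddle point stand above the reactant? How far does that height move from one kind of energy to the next? And where does the path end, measured against its start?

An answer needs a fixed reference. Barriers are counted from the reactant at its lowest located minimum; unless something else is named they are given in electronic energy, in the gas phase, at ωB97M-V/def2-TZVP//B3LYP-D3(BJ)/def2-SVP.

The bare electronic energy comes first, and for this step the calculation gives a barrier in electronic energy above the reactant at its lowest located minimum at ωB97M-V/def2-TZVP//B3LYP-D3(BJ)/def2-SVP in the gas phase that comes to 19.3 kcal/mol. Zero-point energy is the next term to bring in, and with it the step has a barrier in electronic energy with zero-point energy above the reactant at its lowest located minimum at ωB97M-V/def2-TZVP//B3LYP-D3(BJ)/def2-SVP in the gas phase that comes to 18.8 kcal/mol. Enthalpy comes next, and here the step shows a barrier in enthalpy above the reactant at its lowest located minimum at ωB97M-V/def2-TZVP//B3LYP-D3(BJ)/def2-SVP in the gas phase that comes to 18.3 kcal/mol. Free energy is the following kind, taken in its harmonic form, and the step then has a barrier in free energy (harmonic, 1 atm) above the reactant at its lowest located minimum at ωB97M-V/def2-TZVP//B3LYP-D3(BJ)/def2-SVP in the gas phase that comes to 19.6 kcal/mol.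

The treatment of low modes after Grimme gives each vibration an entropy between that of a harmonic oscillator and that of a free rotor, closer to the rotor the softer the vibration, while zero-point energy and enthalpy stay harmonic. Free energy treated in this way gives the step a barrier in free energy (low modes after Grimme, 1 atm) above the reactant at its lowest located minimum at ωB97M-V/def2-TZVP//B3LYP-D3(BJ)/def2-SVP in the gas phase that comes to 19.5 kcal/mol.

The last thing to vary here is the standard state. For the harmonic free energy the step has a barrier in free energy (harmonic, 1 M) above the reactant at its lowest located minimum at ωB97M-V/def2-TZVP//B3LYP-D3(BJ)/def2-SVP in the gas phase that comes to 19.6 kcal/mol. For the treatment of low modes it has a barrier in free energy (low modes after Grimme, 1 M) above the reactant at its lowest located minimum at ωB97M-V/def2-TZVP//B3LYP-D3(BJ)/def2-SVP in the gas phase that comes to 19.5 kcal/mol.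

That leaves the other end of the path, the minimum in which the silyl group is bonded to C8. The step has a reaction energy of 14.1 kcal/mol in electronic energy between the minima at the two ends of the path at ωB97M-V/def2-TZVP//B3LYP-D3(BJ)/def2-SVP in the gas phase. The path has a reaction energy of 14.8 kcal/mol in electronic energy between the minima at the two ends of the path at B3LYP-D3(BJ)/def2-SVP in the gas phase.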